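The forecaster looked at the two structures and thought of one atom, the central ketene carbon. The step as drawn is `C[C:2](=[O:6])[CH:10]=[C:9]=[O:4].CC(C)(C)C[CH:3]=[O:7]>>CC(C)(C)C[C@H:3]1[O:6][C:2](C)=[CH:10][C:9](=[O:4])[O:7]1`. The step drawn here, read from left to right, is a [4+2] cycloaddition of an alpha-oxoketene with a carbonyl compound to a 1,3-dioxin-4-one. Partner A is `C[C:2](=[O:6])[CH:10]=[C:9]=[O:4]`, which bears C2, O4, O6, C9 and C10, and partner B is `CC(C)(C)C[CH:3]=[O:7]`, which bears C3 and O7.

What do the drawn structures say? In partner A, C9 is bonded to O4 and to C10, C10 is bonded to C2, and C2 carries O6 and a methyl group. In partner B, C3 carries O7, one hydrogen and a neopentyl group. Two bonds form, O6-C3 and C9-O7. C2-C10 rises to a double bond. O6-C2, C10-C9 and C3-O7 each drop to a single bond. The product holds a six-membered ring.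

Which of the two new bonds should be the shorter at the saddle point? The forecaster reasoned that C9 would be strongly electrophilic between its two cumulated double bonds, with the acetyl group beside it. It reasoned that O7 would approach C9 as a lone-pair donor. O6 was thought to be a weaker nucleophile. C3 was thought to be a modestly electrophilic carbon. The forecaster concluded that C9-O7 would be the shorter bond at the saddle point, and that O6-C3 would stay long.

How high should the barrier be? The forecaster argued that an addition of this kind would be easy. It reasoned that the neopentyl group on C3 would neither conjugate with the carbonyl nor stand in the way of the incoming oxygen. The forecaster concluded that this group should not raise the barrier much.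

Where on the path should the saddle point lie? The forecaster expected a strongly exothermic step, a low barrier and a second bond barely begun. The forecaster concluded that the transition state would lie early.

Is there a saddle point to speak of? The calculation locates one, with a single imaginary frequency of 92i cm-1.

How high is it? What follows is electronic energy at B3LYP-D3(BJ)/def2-TZVP on geometries from B3LYP-D3(BJ)/def2-SVP in the gas phase wherever nothing else is named, with each barrier counted from the complex of the two partners. The calculation gives a 6.0 kcal/mol barrier in electronic energy above the complex of the two partners at B3LYP-D3(BJ)/def2-TZVP//B3LYP-D3(BJ)/def2-SVP in the gas phase. The blind forecast of 12.0 kcal/mol for the barrier in electronic energy above the complex of the two partners at B3LYP-D3(BJ)/def2-TZVP//B3LYP-D3(BJ)/def2-SVP in the gas phase lies 6.0 kcal/mol over the calculated value.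

How far down does the path run? It ends with a reaction energy of -21.6 kcal/mol in electronic energy between the minima at the two ends of the path at B3LYP-D3(BJ)/def2-TZVP//B3LYP-D3(BJ)/def2-SVP in the gas phase.

What does it cost to bring the partners into shape? The electronic distortion energy of partner A at B3LYP-D3(BJ)/def2-SVP in the gas phase, 9.8 kcal/mol, is larger than that of partner B, 0.8 kcal/mol. Set against that cost stands an electronic interaction energy of -14.3 kcal/mol between the two distorted partners at the transition state at B3LYP-D3(BJ)/def2-SVP in the gas phase.

Which pair of frontier orbitals lies closer? Partner A brings the HOMO of partner A at -7.1 eV at B3LYP-D3(BJ)/def2-SVP and the LUMO of partner A at -1.7 eV at B3LYP-D3(BJ)/def2-SVP. Partner B brings the HOMO of partner B at -6.9 eV at B3LYP-D3(BJ)/def2-SVP and the LUMO of partner B at -0.9 eV at B3LYP-D3(BJ)/def2-SVP. The gap from the HOMO of partner B to the LUMO of partner A at B3LYP-D3(BJ)/def2-SVP, 5.2 eV, is smaller than the gap from the HOMO of partner A to the LUMO of partner B at B3LYP-D3(BJ)/def2-SVP, 6.2 eV.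

How long are the two forming bonds at the saddle point? The optimised structure has O6-C3 measuring 2.31 Å at the transition state. The forecast of 2.35 Å for O6-C3 is 0.04 Å longer than the calculated value and counts as a hit. The second forming bond appears as C9-O7 measuring 2.18 Å. The forecast of 1.75 Å for C9-O7 is 0.43 Å shorter than the calculated value. In the finished ring stand O6-C3 measuring 1.43 Å at the product end of the path and C9-O7 measuring 1.38 Å.

How far have the bonds and the charge moved at the saddle point? The bond orders are of Wiberg's kind, in the IAO basis and the charges are IAO charges, at B3LYP-D3(BJ)/def2-SVP. Partner B has given up 0.05 e of charge at the transition state, and partner A has taken up 0.05 e of charge at the transition state. The new bonds appear as O6-C3 with a bond order of 0.11 at the transition state and C9-O7 with a bond order of 0.16. Within the partners the computed structure has C2-C10 with a bond order of 1.15, O6-C2 with a bond order of 1.70 and C10-C9 with a bond order of 1.51. Beside these stand C3-O7 with a bond order of 1.75 and C9-O4 with a bond order of 2.06. On average the two forming bonds stand at 13% of their change in bond order. The blind forecast that the transition state would be early holds: the saddle point is early.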